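Bonds to make in `F/[CH:3]=[CH:9]/COC/[CH:8]=[CH:1]/[C:4](Cl)=[CH2:5]>>F[C@H:3]1[CH2:5][C:4](Cl)=[CH:1][C@@H:8]2COC[C@@H:9]21`: C5-C3 and C8-C9, two new bonds. Nothing has to break outright. C4-C1 rises to a double bond. C5-C4, C1-C8 and C3-C9 each drop to a single bond. As drawn, from left to right, this step is an intramolecular Diels-Alder reaction.

Reading off the drawing: C3 carries the fluorine and C4 carries the chlorine. C8 and C9 are tied to each other through a chain of two methylene carbons and one oxygen. C8-C9 closes a five-membered ring that holds that oxygen. C5-C3 closes the six-membered ring of C3, C5, C4, C1, C8 and C9. The product as drawn is two rings sharing C8-C9, with the chlorine on the double bond C4-C1.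

The saddle point and the minima on both sides were optimised at B3LYP-D3(BJ)/def2-SVP, and every other level here is a single point on those structures. The saddle point has a cis ring fusion.

Open questions for these notes: how high is the barrier at the geometry's own level? What does each other level give for this saddle point? What does the reaction energy come to at each level? And how does each barrier stand against the geometry's own value?

Convention for everything below: the level is B3LYP-D3(BJ)/def2-SVP in the gas phase, the energies are given in electronic energy and a barrier is counted from the reactant at its lowest located minimum, unless something else is named.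

The starting value for this step is a 24.7 kcal/mol barrier at B3LYP-D3(BJ)/def2-SVP in the gas phase, in electronic energy, above the reactant at its lowest located minimum. The first single point comes out at a 22.9 kcal/mol barrier at PBE0-D3(BJ)/def2-SVP//B3LYP-D3(BJ)/def2-SVP in the gas phase, in electronic energy, above the reactant at its lowest located minimum. Only the basis set differs in the next one, which has a 24.3 kcal/mol barrier at PBE0-D3(BJ)/def2-TZVP//B3LYP-D3(BJ)/def2-SVP in the gas phase, in electronic energy, above the reactant at its lowest located minimum. Back on the basis set of the geometry, another functional yields a 28.3 kcal/mol barrier at ωB97X-D/def2-SVP//B3LYP-D3(BJ)/def2-SVP in the gas phase, in electronic energy, above the reactant at its lowest located minimum. The final single point puts this saddle point at a 29.2 kcal/mol barrier at M06-2X/def2-TZVP//B3LYP-D3(BJ)/def2-SVP in the gas phase, in electronic energy, above the reactant at its lowest located minimum.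

Now the reaction energies, in the same order. The optimised minima have a -39.8 kcal/mol reaction energy at B3LYP-D3(BJ)/def2-SVP in the gas phase, in electronic energy, between the reactant and the product, each at its lowest located minimum. The first single point has a -49.7 kcal/mol reaction energy at PBE0-D3(BJ)/def2-SVP//B3LYP-D3(BJ)/def2-SVP in the gas phase, in electronic energy, between the reactant and the product, each at its lowest located minimum. The next entry is a -45.7 kcal/mol reaction energy at PBE0-D3(BJ)/def2-TZVP//B3LYP-D3(BJ)/def2-SVP in the gas phase, in electronic energy, between the reactant and the product, each at its lowest located minimum. After that comes a -48.0 kcal/mol reaction energy at ωB97X-D/def2-SVP//B3LYP-D3(BJ)/def2-SVP in the gas phase, in electronic energy, between the reactant and the product, each at its lowest located minimum. The final entry is a -40.4 kcal/mol reaction energy at M06-2X/def2-TZVP//B3LYP-D3(BJ)/def2-SVP in the gas phase, in electronic energy, between the reactant and the product, each at its lowest located minimum.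

Now the barrier shifts, level by level, same order again. First, with B3LYP-D3(BJ)/def2-SVP as the reference, PBE0-D3(BJ)/def2-SVP//B3LYP-D3(BJ)/def2-SVP gives a barrier, counted from the reactant at its lowest located minimum, that is 1.8 kcal/mol lower, in electronic energy in the gas phase. Next, with B3LYP-D3(BJ)/def2-SVP as the reference, PBE0-D3(BJ)/def2-TZVP//B3LYP-D3(BJ)/def2-SVP moves the barrier, counted from the reactant at its lowest located minimum, by no more than 0.4 kcal/mol, in electronic energy in the gas phase: the two values count as about the same. Then, with B3LYP-D3(BJ)/def2-SVP as the reference, ωB97X-D/def2-SVP//B3LYP-D3(BJ)/def2-SVP gives a barrier, counted from the reactant at its lowest located minimum, that is 3.6 kcal/mol higher, in electronic energy in the gas phase. And finally, with B3LYP-D3(BJ)/def2-SVP as the reference, M06-2X/def2-TZVP//B3LYP-D3(BJ)/def2-SVP gives a barrier, counted from the reactant at its lowest located minimum, that is 4.5 kcal/mol higher, in electronic energy in the gas phase.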